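Look at what is drawn: `COC(=O)C[C:3]1=[CH:8][N:7](C)[C:4](=[O:1])[C:9]1=O>>COC(=O)C[C:3](/[CH:8]=[N:7]/C)=[C:9]=O.[C-:4]#[O+:1]`. What sits on the reacting atoms? C4 carries O1 as a carbonyl group and stands between N7 and C9. N7 carries a methyl group, C9 carries a carbonyl oxygen of its own, and C3 carries a methylene link to the ester group. C8 carries only a hydrogen. The ring has five atoms.

The step drawn here, read from left to right, is a loss of carbon monoxide from a pyrrole-2,3-dione to an imidoylketene.

Which bonds must go? N7-C4 and C4-C9 both break, and C4 leaves with O1 as carbon monoxide. In the open chain, C3-C8 drops to a single bond, N7-C8 rises to a double bond and C9-C3 rises to a double bond, while in the carbon monoxide C4-O1 rises to a triple bond.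

What would you expect from this drawing alone? The forecaster expected a hard climb because two strong bonds would have to break and the amide link would be lost. The forecaster expected the reaction itself to be uphill because it would trade two sigma bonds for one new pi bond and a stronger bond in carbon monoxide.

So how high is the climb to the saddle point? First, the convention for what comes now: unless something else is named, barriers are counted from the minimum at the reactant end of the path and given in electronic energy, in the gas phase, at ωB97M-V/def2-TZVP//B3LYP-D3(BJ)/def2-SVP. The calculation gives a 45.3 kcal/mol barrier at ωB97M-V/def2-TZVP//B3LYP-D3(BJ)/def2-SVP in the gas phase, in electronic energy, above the minimum at the reactant end of the path. The blind forecast of 38.0 kcal/mol for the barrier in electronic energy above the minimum at the reactant end of the path at ωB97M-V/def2-TZVP//B3LYP-D3(BJ)/def2-SVP in the gas phase came out 7.3 kcal/mol too low.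

You can quote other kinds of energy for the same structures. The first stop is a 42.1 kcal/mol barrier at ωB97M-V/def2-TZVP//B3LYP-D3(BJ)/def2-SVP in the gas phase, in electronic energy with zero-point energy, above the minimum at the reactant end of the path. Next comes a 42.8 kcal/mol barrier at ωB97M-V/def2-TZVP//B3LYP-D3(BJ)/def2-SVP in the gas phase, in enthalpy, above the minimum at the reactant end of the path.

What is the free energy of activation? It is the climb from the starting structure to the saddle point once thermal motion is counted, the quantity on which a rate constant depends. Here you meet a 40.6 kcal/mol barrier at ωB97M-V/def2-TZVP//B3LYP-D3(BJ)/def2-SVP in the gas phase, in free energy (harmonic, 1 atm), above the minimum at the reactant end of the path. Change the treatment of the low modes, which brings a 41.1 kcal/mol barrier at ωB97M-V/def2-TZVP//B3LYP-D3(BJ)/def2-SVP in the gas phase, in free energy (low modes after Grimme, 1 atm), above the minimum at the reactant end of the path. Return to the harmonic treatment, change the standard state, and you have a 40.6 kcal/mol barrier at ωB97M-V/def2-TZVP//B3LYP-D3(BJ)/def2-SVP in the gas phase, in free energy (harmonic, 1 M), above the minimum at the reactant end of the path.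

What if you keep the geometries and change the level? The barrier in electronic energy above the minimum at the reactant end of the path in the gas phase, always with the saddle point and the minima on both sides as optimised at B3LYP-D3(BJ)/def2-SVP, comes to 47.2 kcal/mol at B3LYP-D3(BJ)/def2-SVP, 44.2 kcal/mol at B3LYP-D3(BJ)/6-31G(d), 45.1 kcal/mol at M06-2X/6-311+G(d,p), 55.5 kcal/mol at PBE0-D3(BJ)/def2-SVP and 45.3 kcal/mol at ωB97M-V/def2-TZVP.

And what does a continuum medium do to the barrier? Going from the gas phase to the SMD (solvation model based on density) continuum model of toluene at B3LYP-D3(BJ)/def2-SVP, in electronic energy, raises the barrier, counted from the minimum at the reactant end of the path, by 3.8 kcal/mol. Next, going from the gas phase to the SMD (solvation model based on density) continuum model of acetonitrile at B3LYP-D3(BJ)/def2-SVP, in electronic energy, raises the barrier, counted from the minimum at the reactant end of the path, by 5.8 kcal/mol.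

Where does the step lead? The path ends with a 29.9 kcal/mol reaction energy at ωB97M-V/def2-TZVP//B3LYP-D3(BJ)/def2-SVP in the gas phase, in electronic energy, between the minima at the two ends of the path. The blind forecast of 17.0 kcal/mol for the reaction energy in electronic energy between the minima at the two ends of the path at ωB97M-V/def2-TZVP//B3LYP-D3(BJ)/def2-SVP in the gas phase came out 12.9 kcal/mol too low. The calculation also holds a 38.7 kcal/mol reaction energy at B3LYP-D3(BJ)/def2-SVP in the gas phase, in electronic energy, between the minima at the two ends of the path.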